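Which bonds have to be made and broken in `C[N+:7]([B-:2](Cl)(Cl)[CH2:6][CH:3]=[CH2:5])=[CH2:4]>>C[N:7]([B:2](Cl)Cl)[CH2:4][CH2:5][CH:3]=[CH2:6]`, and what margin belongs on the barrier of a further step of this kind?

As drawn, from left to right, this step is a transfer of the allyl group from boron to the imine carbon within the adduct of an allylborane with an imine, over a ring of six, giving an aminoborane.

The bond to make is C5-C4, and the bond to break is C6-B2. In the reactant, B2 carries a formal negative charge and bears two chlorines, N7 and the methylene carbon C6. C6 is joined to C3, and C3 is doubly bonded to the terminal methylene carbon C5. N7 carries a formal positive charge, a methyl group and a double bond to the methylene carbon C4. Across the step, N7-C4 drops to a single bond, C5-C3 drops to a single bond, and C3-C6 rises to a double bond. The product has a chain running from N7 through C4 and C5 to C3, ending in the terminal methylene carbon C6, and its B2 has three bonds, two of them to chlorine and one to N7.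

Every structure stays as optimised in the gas phase; a solvent model changes the energy alone; the barriers told here are electronic energies, all at B3LYP-D3(BJ)/def2-SVP; every barrier is taken from the reactant at its lowest located minimum. This step's numbers are for its boat transition state. From the gas phase to a conductor-like polarizable continuum model of acetonitrile this step's barrier goes from 13.1 kcal/mol to 15.7 kcal/mol: a change of +2.6 kcal/mol. Among the steps counted for the class, 81 in all, the same change of medium shifts the barrier by +2.1 kcal/mol in the median, and by +0.9 kcal/mol to +3.2 kcal/mol in eight of ten; this step belongs to those counted and lies within that span. Turning to a further step of this class, add 2.1 kcal/mol to the value in the gas phase, and the result estimates that step's barrier in the conductor-like model of acetonitrile, in most cases within 1.2 kcal/mol (so far does the span reach from its median); no error of a continuum model is in that margin, only the spread of the shift; with 1.2 kcal/mol of margin on 2.1 kcal/mol, eight cases of ten share the sign of the shift, while its size runs from +0.9 kcal/mol to +3.2 kcal/mol. With this step's own numbers the rule reads 13.1 kcal/mol plus 2.1 kcal/mol, or 15.2 kcal/mol, and the calculation in the conductor-like model of acetonitrile has 15.7 kcal/mol, a distance of 0.5 kcal/mol, inside the margin; with nothing added the gap would be 2.6 kcal/mol.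

How often such an estimate holds was counted on some computed cases of the class; for further cases it may hold less often.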